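In `CC(=O)[C:3]#[N+:4][S-:2].C[C:5](C)=[N:8]CC#N>>CC(=O)[C:3]1=[N:4][S:2][N:8](CC#N)[C:5]1(C)C`, C3-C5 and S2-N8 are the new bonds on the product side, while C3-N4 drops to a double bond and C5-N8 drops to a single bond.

As drawn, from left to right, this step is a 1,3-dipolar cycloaddition of a nitrile sulfide to an imine. This way round is one of two ways in which these two partners could add; calculation alone does not settle which way such partners take in an experiment.

What are the two molecules on the left? The nitrile sulfide `CC(=O)[C:3]#[N+:4][S-:2]` is built on the three-atom chain C3, N4, S2. Its C3-N4 bond is drawn triple, N4 bears a formal plus charge, and S2, the end of the chain, bears a formal minus charge. The imine `C[C:5](C)=[N:8]CC#N` is a neutral molecule, and its double bond joins C5 to N8.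

What sits at the reacting atoms? C3 carries an acetyl group. C5 carries two methyl groups. N8 carries a cyanomethyl group. S2 carries no substituent at all.

What stands on the right? The product `CC(=O)C1=NSN(CC#N)C1(C)C` is one neutral molecule, and it contains a five-membered ring of one sulfur, two nitrogens and two carbons.

How does each end of the dipole meet the imine? The carbon end, C3, bonds to the imine carbon C5, and the sulfur end, S2, bonds to the imine nitrogen N8. Within the ring, S2 stands between N4 and N8, and C3 stands between N4 and C5.

Geometries, harmonic frequencies and energies are all computed at B3LYP-D3(BJ)/def2-SVP in the gas phase; throughout this class two molecules become one; for both reaction energies the reactant side's energy is taken off the product side's: a difference between the separate, relaxed molecules of the two sides.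

This step's reaction energy: -32.2 kcal/mol in electronic energy, -28.3 kcal/mol with zero-point energy; the correction is +3.9 kcal/mol.

The correction is a change in zero-point energy, the energy that every vibration keeps even at absolute zero: two molecules end as one, so free motion has turned into further vibrations, and the product side holds more zero-point energy.

Taking every class together, over 22,029 computed steps in which two molecules become one, none larger than 28 non-hydrogen atoms, the corrections centre on a median of +4.5 kcal/mol, with four in five between +3.4 kcal/mol and +5.6 kcal/mol; without a class to go by, the estimate is the electronic reaction energy plus 4.5 kcal/mol, give or take 1.1 kcal/mol. That margin comes from the classes counted, most of them cycloadditions, and holds less often outside them.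

The 69 steps counted for this class have their median correction at +3.9 kcal/mol, and four in five of the corrections lie between +3.4 kcal/mol and +4.7 kcal/mol; this step's own correction lies inside that range.

The finer rule puts the reaction energy with zero-point energy of a further step of the class at its electronic reaction energy plus 3.9 kcal/mol, margin 0.8 kcal/mol (how far that range reaches from its median); it is the correction's spread that the margin measures: how accurate the reaction energy is at this level is another matter.

The coarser rule, worked on this step, gives -27.7 kcal/mol where the calculation has -28.3 kcal/mol: 0.6 kcal/mol apart, inside the coarser rule's margin of 1.1 kcal/mol.

The class's rule on this step: -32.2 kcal/mol plus 3.9 kcal/mol gives -28.3 kcal/mol, which is the computed value to the tenth; of the two the class's rule lands nearer. This step's electronic reaction energy is better taken from ωB97M-V/def2-TZVP, which on the same geometries gives -41.6 kcal/mol.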